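`COC/[CH:5]=[CH:4]/[CH:2]=[CH2:9].c1coc(C[CH:1]=[O:8])n1`

In this series one position varies, the group on C5 of the diene, and four groups are tried there: methoxymethyl, 2-furyl, methyl and acetyl. The methoxymethyl member is drawn as `COC/[CH:5]=[CH:4]/[CH:2]=[CH2:9].c1coc(C[CH:1]=[O:8])n1>>COC[C@H:5]1[CH:4]=[CH:2][CH2:9][O:8][C@H:1]1Cc1ncco1`. Its diene is `COC/[CH:5]=[CH:4]/[CH:2]=[CH2:9]`, and its aldehyde, `c1coc(C[CH:1]=[O:8])n1`, is the partner in all four members.

Two bonds form in every member: C5-C1 joins the substituted end of the diene to the carbonyl carbon, and C9-O8 joins the methylene end to the carbonyl oxygen. C1-O8, C5-C4 and C2-C9 each drop to a single bond, while C4-C2 rises to a double bond. The product, `COC[C@H:5]1[CH:4]=[CH:2][CH2:9][O:8][C@H:1]1Cc1ncco1`, is a six-membered ring that holds O8. At the transition state of each member the reacting atoms form a ring of six atoms.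

The varied group sits directly on C5, one of the atoms that takes up a new bond. As drawn, the members fall into two pairs. Methyl and methoxymethyl join C5 through a saturated carbon, whereas 2-furyl and acetyl join it through a carbon that carries a double bond, a ring carbon in the one and a carbonyl carbon in the other.

How high is the barrier for each group, and what else changes from member to member beside it? For the energies that come, the level is ωB97M-V/def2-TZVP//B3LYP-D3(BJ)/def2-SVP in the gas phase, the energies are given in electronic energy and a barrier is counted from the separated molecules, unless something else is named.

Setting two of the groups side by side, the barrier in electronic energy above the separated molecules at ωB97M-V/def2-TZVP//B3LYP-D3(BJ)/def2-SVP in the gas phase for the 2-furyl member, 22.9 kcal/mol, is higher than that for the methoxymethyl member, 21.1 kcal/mol. For the remaining pair, the barrier in electronic energy above the separated molecules at ωB97M-V/def2-TZVP//B3LYP-D3(BJ)/def2-SVP in the gas phase for the methyl member, 22.9 kcal/mol, and that for the acetyl member, 22.0 kcal/mol, are about the same. Across the four members the calculation finds a range of 1.8 kcal/mol between the lowest and the highest value of the barrier in electronic energy above the separated molecules at ωB97M-V/def2-TZVP//B3LYP-D3(BJ)/def2-SVP in the gas phase in the series.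

The reaction energy is the next quantity to ask about. In rising order of the reaction energy in electronic energy between the separate, relaxed molecules of the two sides at ωB97M-V/def2-TZVP//B3LYP-D3(BJ)/def2-SVP in the gas phase: the methoxymethyl member, -30.5 kcal/mol; the methyl member, -28.0 kcal/mol; the 2-furyl member, -26.4 kcal/mol, and the acetyl member, -26.0 kcal/mol, about the same.

Another quantity is the length of the new carbon-oxygen bond at the transition state. In rising order of the length of C9-O8 at the transition state: the acetyl member, 1.91 Å, and the 2-furyl member, 1.92 Å, about the same; the methoxymethyl member, 1.96 Å; the methyl member, 2.00 Å. The optimised acetyl structure is also s-trans: the non-reacting carbonyl group on C5 has its oxygen on the side of its bond to C5 away from the double bond C5-C4.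

How far has each new bond come at the saddle point? Bond orders are Wiberg bond orders in the IAO basis, at B3LYP-D3(BJ)/def2-SVP. On this measure, the transition state is central in all four members. For the methoxymethyl group, C5-C1 has covered 47% of the way to its product bond order at the transition state of the methoxymethyl member, and C9-O8 has covered 42% of the way to its product bond order. For the methyl group, C5-C1 has covered 48% of the way to its product bond order at the transition state of the methyl member, and C9-O8 has covered 39% of the way to its product bond order. For the 2-furyl group, C5-C1 has covered 46% of the way to its product bond order at the transition state of the 2-furyl member, and C9-O8 has covered 45% of the way to its product bond order. Turning to the acetyl group, C5-C1 has covered 45% of the way to its product bond order at the transition state of the acetyl member, and C9-O8 has covered 45% of the way to its product bond order. Read bond against bond, at the transition state of the acetyl member, C9-O8 and C5-C1 are about equally far along.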